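Which groups sit on the reacting atoms? In `CC(=O)/[CH:5]=[CH:2]/[CH:8]=[CH2:9].CC(=O)OC[CH:7]=[O:4]>>CC(=O)OC[C@@H:7]1[C@H:5](C(C)=O)[CH:2]=[CH:8][CH2:9][O:4]1`, the acetyl member, C5 bears an acetyl group. In `[CH2:5]=[CH:2][CH:8]=[CH2:9].CC(=O)OC[CH:7]=[O:4]>>CC(=O)OC[C@@H:7]1[CH2:5][CH:2]=[CH:8][CH2:9][O:4]1`, the hydrogen member, C5 is a bare methylene end. Everything else is drawn alike: C7 is the aldehyde carbon and carries the acetoxymethyl group, O4 is its oxygen, and C9 is the methylene end at the other terminus of the diene. The drawn products show the new bonds C5-C7 and C9-O4 closing a six-membered ring, while C2-C8 rises to a double bond and C2-C5, C8-C9 and C7-O4 drop to single bonds. The change stands directly on an atom that gains a bond.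

What could be foreseen from those drawings alone? The forecaster reasoned that C5 would attack the aldehyde carbon as the nucleophilic end. It reasoned that the acetyl group would drain electron density from the diene and its termini. The forecaster expected a poorer nucleophile at C5 and a mismatch of two electron-poor partners. It also expected the substitution at the bonding carbon to count against the acetyl member. The forecaster concluded that the hydrogen member would have the lower barrier, with a definite size put on the gap.

Here the level is ωB97M-V/def2-TZVP//B3LYP-D3(BJ)/def2-SVP in the gas phase, energies are told in electronic energy and a barrier is measured from the separated molecules, save where something else is named. The blind forecast that the hydrogen member would have the lower barrier does not hold: the barrier in electronic energy above the separated molecules at ωB97M-V/def2-TZVP//B3LYP-D3(BJ)/def2-SVP in the gas phase for the hydrogen member, 23.5 kcal/mol, is higher than that for the acetyl member, 22.1 kcal/mol. Concerning the gap, the blind forecast of 3.0 kcal/mol for the gap by which the hydrogen member would lie below the other, both barriers taken in electronic energy above the separated molecules at ωB97M-V/def2-TZVP//B3LYP-D3(BJ)/def2-SVP in the gas phase, came out 4.4 kcal/mol too large. What is the difference between the two barriers in the calculation itself? The calculation has it that the barrier in electronic energy above the separated molecules at ωB97M-V/def2-TZVP//B3LYP-D3(BJ)/def2-SVP in the gas phase of the acetyl member lies 1.4 kcal/mol below that of the hydrogen member.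

A barrier alone leaves open what happens at the reacting atoms, and the question to ask is what each forming bond looks like at the transition state. Start at the atom that carries the change: how long is C5-C7? In the optimised structures, C5-C7 at the transition state of the acetyl member, 2.12 Å, is longer than that bond at the transition state of the hydrogen member, 2.04 Å. And at the other end of the diene, how long is C9-O4? For this bond, C9-O4 at the transition state of the acetyl member, 1.94 Å, is shorter than that bond at the transition state of the hydrogen member, 2.06 Å. By bond order is meant the Wiberg bond order in the IAO basis, by charge the IAO charge, at B3LYP-D3(BJ)/def2-SVP. How evenly do the two forming bonds advance in the acetyl member? C9-O4 and C5-C7 are about equally far along at the transition state of the acetyl member. And where on the path does the saddle point stand? Along the path, the transition state is central in both members.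

What charge sits on the reacting atoms in each member? On C5, the carbon that carries the change, the charge on C5 at the transition state of the hydrogen member, -0.29 e, is more negative than that at the transition state of the acetyl member, -0.22 e. At the aldehyde carbon, the charge on C7 at the transition state of the hydrogen member, 0.16 e, and that at the transition state of the acetyl member, 0.17 e, are about the same. On the oxygen, the charge on O4 at the transition state of the hydrogen member, -0.45 e, is more negative than that at the transition state of the acetyl member, -0.42 e. Where does the step end? For the whole step, the reaction energy in electronic energy between the separate, relaxed molecules of the two sides at ωB97M-V/def2-TZVP//B3LYP-D3(BJ)/def2-SVP in the gas phase for the acetyl member, -26.0 kcal/mol, is higher than that for the hydrogen member, -27.8 kcal/mol.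

Does a forming distance at the transition state go along with the barrier here? In this pair the lower barrier in electronic energy above the separated molecules at ωB97M-V/def2-TZVP//B3LYP-D3(BJ)/def2-SVP in the gas phase goes with the shorter C9-O4 distance at the transition state.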